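`COC(=O)[c:1]1c(=O)o[cH:7][cH:4][cH:6]1.O=[N+]([O-])[CH:8]=[CH2:2]`

Two bonds have to be made, C1-C2 and C7-C8, in the reaction `COC(=O)[c:1]1c(=O)o[cH:7][cH:4][cH:6]1.O=[N+]([O-])[CH:8]=[CH2:2]>>COC(=O)[C@:1]12C(=O)O[C@H:7]([CH:4]=[CH:6]1)[C@@H:8]([N+](=O)[O-])[CH2:2]2`. The step drawn here, read from left to right, is a Diels-Alder reaction of a 2-pyrone with an alkene. The pyrone ring holds a ring oxygen and a ring carbonyl group. C1 carries the ester group and is bonded to the ring carbonyl carbon and to C6. C7 carries one hydrogen and is bonded to the ring oxygen and to C4. C6 and C4 lie between them, so C1 and C7 stand at the two ends of the four-carbon chain C1, C6, C4, C7. In the alkene, C8 carries the nitro group and C2 is the methylene end. C1-C2 therefore joins the carbon with the ester group to the methylene end, and C7-C8 joins the carbon on the ring oxygen to the carbon with the nitro group.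

Drawn with localised bonds, the ring has double bonds at C1-C6 and C4-C7 with the single bond C6-C4 between them, and the alkene has its double bond at C2-C8. In the product, C1-C6 drops to a single bond, C4-C7 drops to a single bond, C2-C8 drops to a single bond, and C6-C4 rises to a double bond. No bond is broken outright. C1 and C7 become bridgeheads linked by three bridges: the ring carbonyl carbon with the ring oxygen, the pair C6 and C4, and the pair C2 and C8.

For the numbers that come next, unless something else is named, an energy here is an electronic energy at B3LYP-D3(BJ)/def2-SVP in the gas phase, and a barrier is counted from the complex of the two partners. For the bonds, the bond orders are of Wiberg's kind, in the IAO basis and the charges are IAO charges. The atoms to look at along the path are the pairs C1 and C2, and C7 and C8. 2% into the stretch of the path in which the bonds change, the electronic energy at B3LYP-D3(BJ)/def2-SVP in the gas phase stands at 8.4 kcal/mol above the complex of the two partners; C1-C2 is 2.62 Å long (bond order 0.06), C7-C8 is 2.74 Å long (0.04).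

Where does the transition state lie? The transition state comes at 50% of the stretch of the path in which the bonds change. Judged by how far the bond changes have come, the transition state is early. How long are C1-C2 and C7-C8 at that point? 50% into the stretch of the path in which the bonds change, the electronic energy at B3LYP-D3(BJ)/def2-SVP in the gas phase stands at 21.1 kcal/mol above the complex of the two partners; C1-C2 is 2.15 Å long (bond order 0.41), C7-C8 is 2.22 Å long (0.35). How high is the barrier? The calculation arrives at a barrier in electronic energy above the complex of the two partners at B3LYP-D3(BJ)/def2-SVP in the gas phase that comes to 21.1 kcal/mol. Beside it stands a barrier in electronic energy above the complex of the two partners at ωB97M-V/def2-TZVP//B3LYP-D3(BJ)/def2-SVP in the gas phase that comes to 23.9 kcal/mol. The path has a single stage.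

The bonds to look at next are again C1-C2 and C7-C8. 74% into the stretch of the path in which the bonds change, the electronic energy at B3LYP-D3(BJ)/def2-SVP in the gas phase stands at 10.6 kcal/mol above the complex of the two partners; C1-C2 is 1.90 Å long (bond order 0.74), C7-C8 is 1.94 Å long (0.69). The point at 74% of that stretch is not the path's end: its energy stands 29.5 kcal/mol above the minimum at the product end of the path. The calculation finds a reaction energy in electronic energy between the minima at the two ends of the path at B3LYP-D3(BJ)/def2-SVP in the gas phase that comes to -18.9 kcal/mol. B3LYP-D3(BJ)/def2-SVP puts this step's reaction energy too high: on the same geometries ωB97M-V/def2-TZVP gives -26.2 kcal/mol.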